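Which groups sit on the reacting atoms of `CC(=O)[C:6]#[N+:9][N-:4]C.N#C/[CH:1]=[CH:7]/C#N>>CC(=O)[C:6]1=[N:9][N:4](C)[C@@H:7](C#N)[C@@H:1]1C#N`? An acetyl group sits on C6 through its carbonyl carbon, and a methyl group sits on N4. Between these two ends stands N9, joined to C6 by a triple bond and to N4 by a single bond; as drawn, N9 carries a formal positive charge and N4 a formal negative charge. The other molecule has C1 and C7 joined by a double bond. Each of these two carbons bears one hydrogen and one cyano group, and the two cyano groups stand trans across the double bond. As drawn, from left to right, this step is a 1,3-dipolar cycloaddition of a nitrile imine to an alkene.

Which atoms of the two molecules meet? The chain C6, N9, N4 reaches the alkene with both of its ends: C6 meets C1, and N4 meets C7. Two bonds form, C6-C1 and N4-C7.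

What becomes of the multiple bonds between the reacting atoms? In the same step, C6-N9 drops to a double bond and C1-C7 drops to a single bond. N9 takes on no new partner: its neighbours remain C6 and N4. The carbonyl group of the acetyl substituent and the two cyano groups stand outside the list of bonds that change.

What is new in the product? It holds a five-membered ring, closed by C6-C1 and N4-C7, and the formal charges on N9 and N4 are gone. C6 is now a ring carbon bearing the acetyl group, and N4 is a ring nitrogen bearing the methyl group. C1 and C7 are drawn as stereocentres, each bearing its hydrogen and its cyano group.

Gas phase, electronic energies, barriers from the complex of the two partners; the geometries come from B3LYP-D3(BJ)/def2-SVP. Counted from the separated molecules this step's barrier at B3LYP-D3(BJ)/def2-SVP is negative, -0.7 kcal/mol: the two first bind to a complex 10.3 kcal/mol below them, and the saddle point still lies below where they started; so the barriers here count from that complex. One caution: in a basis of this size each partner borrows the other's basis functions once the two are close, which lowers the complex and the transition state by a few kcal/mol against the separated molecules (basis-set superposition). This step's barrier reads 9.6 kcal/mol at B3LYP-D3(BJ)/def2-SVP and 10.5 kcal/mol at B3LYP-D3(BJ)/def2-TZVP, a move by +0.9 kcal/mol. In its class, 285 steps computed alike, the same change comes to +0.7 kcal/mol in the median and to between +0.1 kcal/mol and +1.5 kcal/mol in eight of ten: this step lies inside that span. For a next step of this class computed alike: add the class's median to the barrier at B3LYP-D3(BJ)/def2-SVP and allow for 0.8 kcal/mol: in eight of ten or more of these steps the sum lay that near the barrier at B3LYP-D3(BJ)/def2-TZVP. For this step too the sum came within the allowance: 10.3 kcal/mol, 0.2 kcal/mol from its barrier at B3LYP-D3(BJ)/def2-TZVP; with nothing added the two barriers lie 0.9 kcal/mol apart; this step is itself among the 285 steps counted.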